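The first partner, `C[C:7](Cl)=[C:8]=O`, is a ketene. Its terminal carbon C7 carries a methyl group and a chlorine atom, and its central carbon C8 is doubly bonded both to C7 and to an oxygen atom. The second partner, `[CH:1]1=[CH:6]OCC1`, is a five-membered ring that holds one oxygen atom and one double bond, C6-C1. C6 is bonded directly to the ring oxygen, whereas C1 is bonded to a methylene group. In the product `C[C@@:7]1(Cl)[C:8](=O)[C@H:6]2OCC[C@H:1]21` two new bonds appear: C7-C1 forms and C8-C6 forms. A four-membered ring with a carbonyl group is thereby fused to the five-membered ring. C7-C8 drops to a single bond, and C6-C1 drops to a single bond as well.

From the structures alone, the forecaster reasoned that C8 is the electrophilic centre of the ketene. It reasoned that the bond to this carbon would therefore be made ahead of the other, and that C7-C1 would close afterward. The forecaster pictured a crossing of one saddle point that would relax directly to the product. The forecaster judged that the saddle point should lie roughly midway, since one bond would be largely made there and that the other would be scarcely started. For the barrier, the forecaster argued that the substituents on the ketene and the ring oxygen of the partner would help the reaction, while it thought that closing the small ring and giving up the cumulated double bonds would cost energy.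

Following the path requires two conventions. For the energies, the level is B3LYP-D3(BJ)/def2-SVP in the gas phase and the energies are given in electronic energy, unless something else is named; a barrier is counted from the complex of the two partners. For the bonds, the bond orders are of Wiberg's kind, in the IAO basis and the charges are IAO charges.

The place to look on the way up is the pair of contacts between the two partners, C8 with C6 and C7 with C1. In the calculation, 26% into the stretch of the path in which the bonds change, the electronic energy at B3LYP-D3(BJ)/def2-SVP in the gas phase stands at 26.9 kcal/mol above the complex of the two partners; C7-C1 is 2.76 Å long (bond order 0.12), C8-C6 is 1.90 Å long (0.40). The top of the profile comes next, and the computed profile has a barrier of 28.1 kcal/mol in electronic energy above the complex of the two partners at B3LYP-D3(BJ)/def2-SVP in the gas phase. On the same geometries, the second method yields a barrier of 31.7 kcal/mol in electronic energy above the complex of the two partners at ωB97M-V/def2-TZVP//B3LYP-D3(BJ)/def2-SVP in the gas phase. Regarding the height of the climb, the blind forecast of 18.0 kcal/mol for the barrier in electronic energy above the complex of the two partners at B3LYP-D3(BJ)/def2-SVP in the gas phase came out 10.1 kcal/mol too low.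

Where does the saddle point stand among the bond changes? The blind forecast that the transition state would be central holds: judged by how far the bond changes have come, the transition state is central. Turning to the sequence of the two new bonds: the forecast that C8-C6 would change before C7-C1 along the path holds: along the path C8-C6 changes before C7-C1. The forecast that the path would run in one stage holds: the path runs in one stage.

What remains to inspect is the product end of the stretch, where the four-membered ring is closing at C7 and C1. There, 98% into the stretch of the path in which the bonds change, the electronic energy at B3LYP-D3(BJ)/def2-SVP in the gas phase stands at 3.6 kcal/mol above the complex of the two partners; C7-C1 is 1.80 Å long (bond order 0.83), C8-C6 is 1.52 Å long (0.93).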